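`CCC(=O)C1(C)CC[C:6](=[O+:3][O-:1])CC1`

Which bonds have to be made and broken between C6, O3 and O1 in `CCC(=O)C1(C)CC[C:6](=[O+:3][O-:1])CC1>>CCC(=O)C1(C)CC[C:6]2(CC1)[O:3][O:1]2`?

As drawn, from left to right, this step is a closure of a carbonyl oxide to a dioxirane.

The bond to make is C6-O1, and the drawing marks none as breaking. C6-O3 drops to a single bond.

What is the molecule on the left? A six-membered carbon ring bears a methyl group and a propanoyl group on one ring carbon and, on the ring carbon opposite, the carbonyl oxide.

What sits at the reacting atoms? C6 is a ring carbon with no hydrogen, double-bonded to O3. O3 carries the formal positive charge, and O1, the terminal oxygen, carries the formal negative charge.

What is the molecule on the right? The product is a spiro compound: a three-membered ring of one carbon and two oxygens shares its carbon with the six-membered ring.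

What has changed at the reacting atoms on that side? The new bond C6-O1 closes the three-membered ring. Both formal charges are gone, and C6 has four single bonds.

Energies, geometries and harmonic frequencies alike come from B3LYP-D3(BJ)/def2-SVP, gas phase; both reaction energies are taken between the reactant and the product, each at its lowest located minimum, the reactant side's energy being taken off the product side's; throughout this class one molecule becomes another; each species counts as an ideal gas at 1 atm, 298.15 K; what is called the entropy term is minus the temperature times the change of entropy: plus where entropy is lost, minus where it is gained.

For this step the calculation gives a reaction energy of -20.6 kcal/mol in electronic energy and of -19.3 kcal/mol in free energy: its correction is +1.3 kcal/mol.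

By itself the entropy term is +0.8 kcal/mol: no molecule is gained or lost, so almost none of the free motion becomes vibration, or vibration free motion; the remaining +0.5 kcal/mol of the correction comes from zero-point energy and thermal enthalpy.

Taking every class together, over 17,607 computed steps in which one molecule becomes another, none larger than 26 non-hydrogen atoms, the corrections have +0.1 kcal/mol as their median, and four in five of them lie from -1.6 kcal/mol to +3.1 kcal/mol; without a class to go by, the rule by the count of molecules gives the estimate: the electronic reaction energy itself, with a margin of 3.0 kcal/mol.

The 32 steps counted for this class have their median correction at +1.1 kcal/mol, and four in five of the corrections lie between +0.3 kcal/mol and +1.6 kcal/mol; this step lies inside that range.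

For a further step of the class: add 1.1 kcal/mol to its electronic reaction energy to obtain the one in free energy; margin 0.8 kcal/mol (how far that range reaches from its median: at least four in five of the counted steps stay within that margin); a margin here is on the correction alone, not on the reaction energy's own accuracy; a class whose margin is over half of its median (0.8 kcal/mol on 1.1 kcal/mol) settles the correction's sign in four cases of five and leaves its size between +0.3 kcal/mol and +1.6 kcal/mol: the sign carries over, the amount does not.

This step by the count of molecules: -20.6 kcal/mol unchanged, against -19.3 kcal/mol from the calculation, a gap of 1.3 kcal/mol, inside the count's margin of 3.0 kcal/mol.

The class's rule on this step: -20.6 kcal/mol plus 1.1 kcal/mol gives -19.5 kcal/mol, which lies 0.2 kcal/mol from the computed -19.3 kcal/mol, inside the class's margin of 0.8 kcal/mol; the nearer estimate is the class's.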